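`C/[C:4](N)=[CH:1]\[C:3](=O)[CH2:6]C`

C6-C4 forms. C6-C3 breaks. Those are the two bonds I have to deal with, so I start there. The reactant is `C/[C:4](N)=[CH:1]\[C:3](=O)[CH2:6]C`. C6 is the methylene end of the ethyl group, and it is bonded to the carbonyl carbon C3. C3 is bonded to C1, and C1 is double-bonded to C4, the carbon that carries the amino group and a methyl group.

Now the product, `C[C:4](N)([CH:1]=[C:3]=O)[CH2:6]C`. The ethyl group has left C3 and is attached through C6 to C4. C4 now has four single bonds. C4-C1 drops to a single bond. C3-C1 rises to a double bond. C3 keeps its oxygen, so C1, C3 and oxygen are joined by two double bonds in a row.

Which atoms take part? C6, C3, C1 and C4. At the saddle point these reacting atoms form a ring of four atoms. I commit to that: one carbon group moving across a chain of three carbons, inside a ring of four.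

How high is the barrier for such a shift? Where does the product lie against the reactant? And what does the number become when other levels are applied to the same optimised structures?

I need a convention: energies are given in electronic energy at B3LYP-D3(BJ)/def2-SVP in the gas phase, unless something else is named, and a barrier is counted from the minimum at the reactant end of the path. The saddle point and both minima were optimised at B3LYP-D3(BJ)/def2-SVP. There the calculation finds a barrier in electronic energy above the minimum at the reactant end of the path at B3LYP-D3(BJ)/def2-SVP in the gas phase that comes to 66.8 kcal/mol. For the product side I note a reaction energy in electronic energy between the minima at the two ends of the path at B3LYP-D3(BJ)/def2-SVP in the gas phase that comes to 14.1 kcal/mol.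

Next I take the closest name. Computed there is a barrier in electronic energy above the minimum at the reactant end of the path at B3LYP/def2-SVP//B3LYP-D3(BJ)/def2-SVP in the gas phase that comes to 68.4 kcal/mol. As for the shift, going from B3LYP-D3(BJ)/def2-SVP to B3LYP/def2-SVP//B3LYP-D3(BJ)/def2-SVP, in electronic energy in the gas phase, raises the barrier, counted from the minimum at the reactant end of the path, by 1.6 kcal/mol. The two ends are separated by a reaction energy in electronic energy between the minima at the two ends of the path at B3LYP/def2-SVP//B3LYP-D3(BJ)/def2-SVP in the gas phase that comes to 15.3 kcal/mol.

Then another name and another basis set. The single points yield a barrier in electronic energy above the minimum at the reactant end of the path at M06-2X/def2-TZVP//B3LYP-D3(BJ)/def2-SVP in the gas phase that comes to 69.8 kcal/mol. Against the starting level, going from B3LYP-D3(BJ)/def2-SVP to M06-2X/def2-TZVP//B3LYP-D3(BJ)/def2-SVP, in electronic energy in the gas phase, raises the barrier, counted from the minimum at the reactant end of the path, by 3.0 kcal/mol. The product side has a reaction energy in electronic energy between the minima at the two ends of the path at M06-2X/def2-TZVP//B3LYP-D3(BJ)/def2-SVP in the gas phase that comes to 10.5 kcal/mol.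

One level remains. It returns a barrier in electronic energy above the minimum at the reactant end of the path at ωB97M-V/def2-TZVP//B3LYP-D3(BJ)/def2-SVP in the gas phase that comes to 68.9 kcal/mol. The product end comes with a reaction energy in electronic energy between the minima at the two ends of the path at ωB97M-V/def2-TZVP//B3LYP-D3(BJ)/def2-SVP in the gas phase that comes to 10.2 kcal/mol. For the shift, going from B3LYP-D3(BJ)/def2-SVP to ωB97M-V/def2-TZVP//B3LYP-D3(BJ)/def2-SVP, in electronic energy in the gas phase, raises the barrier, counted from the minimum at the reactant end of the path, by 2.0 kcal/mol.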